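Notes to self on the vinyl shift in `[H]/[C-:6]=C(\N)[N+:2]([C:8](=C)C)=[CH2:4]`. Start with what is drawn. N2 carries the formal positive charge and has three carbon neighbours: the methylene C4, joined to it by a double bond; C8, which is the inner carbon of an isopropenyl group and so bears a methyl group and a terminal methylene; and the unlabelled carbon that also holds the amino group. That same unlabelled carbon is doubly bonded to C6, the carbon with the formal negative charge and a single hydrogen. So the two charged atoms, C6 and N2, are separated by just one carbon, and C8 sits on N2 right next to that bridge.

The product is `C=[C:8](C)/[CH:6]=C(/N)[N:2]=[CH2:4]`. Reading across the arrow: C8-C6 forms, C8-N2 breaks. The isopropenyl group moves as a whole from the nitrogen to the carbanion carbon, both formal charges vanish, and N2 is left with two neighbours, still doubly bonded to C4 as drawn. The carbon-carbon double bond between C6 and the amino-bearing carbon is drawn in both structures, and C6 keeps its hydrogen.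

Geometries: the saddle point and the minima on both sides were optimised at B3LYP-D3(BJ)/def2-SVP in the gas phase; all other levels are single points on those structures.

Questions to carry through. How high is the barrier for moving C8 across? What does the step give back in energy once the charges are gone? By how much does the barrier differ among these levels?

Convention for everything below: barriers are counted from the minimum at the reactant end of the path; unless something else is named they are given in electronic energy, in the gas phase, at B3LYP-D3(BJ)/def2-SVP.

For the geometry's own level, the computed path has a barrier in electronic energy above the minimum at the reactant end of the path at B3LYP-D3(BJ)/def2-SVP in the gas phase that comes to 13.3 kcal/mol. Across the whole step it shows a reaction energy of -70.0 kcal/mol in electronic energy between the minima at the two ends of the path at B3LYP-D3(BJ)/def2-SVP in the gas phase.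

Next, the same level with the dispersion term taken out. There the single points yield a barrier in electronic energy above the minimum at the reactant end of the path at B3LYP/def2-SVP//B3LYP-D3(BJ)/def2-SVP in the gas phase that comes to 12.9 kcal/mol. On the term itself: at B3LYP-D3(BJ)/def2-SVP, in electronic energy, the D3(BJ) dispersion term moves the barrier, counted from the minimum at the reactant end of the path, by 0.3 kcal/mol, which counts as about the same. The step's energy balance comes out as a reaction energy of -70.4 kcal/mol in electronic energy between the minima at the two ends of the path at B3LYP/def2-SVP//B3LYP-D3(BJ)/def2-SVP in the gas phase.

Now the two triple-zeta levels, one at a time. The single points of the one taken here give a barrier in electronic energy above the minimum at the reactant end of the path at M06-2X/def2-TZVP//B3LYP-D3(BJ)/def2-SVP in the gas phase that comes to 14.4 kcal/mol. Against the geometry's own level, in electronic energy in the gas phase, the change from B3LYP-D3(BJ)/def2-SVP to M06-2X/def2-TZVP//B3LYP-D3(BJ)/def2-SVP raises the barrier, counted from the minimum at the reactant end of the path, by 1.1 kcal/mol. For the two ends of the path I note a reaction energy of -70.2 kcal/mol in electronic energy between the minima at the two ends of the path at M06-2X/def2-TZVP//B3LYP-D3(BJ)/def2-SVP in the gas phase.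

The remaining level has a barrier in electronic energy above the minimum at the reactant end of the path at ωB97M-V/def2-TZVP//B3LYP-D3(BJ)/def2-SVP in the gas phase that comes to 14.8 kcal/mol. Its energy balance is a reaction energy of -69.9 kcal/mol in electronic energy between the minima at the two ends of the path at ωB97M-V/def2-TZVP//B3LYP-D3(BJ)/def2-SVP in the gas phase. And for the shift: in electronic energy in the gas phase, the change from B3LYP-D3(BJ)/def2-SVP to ωB97M-V/def2-TZVP//B3LYP-D3(BJ)/def2-SVP raises the barrier, counted from the minimum at the reactant end of the path, by 1.5 kcal/mol.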